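Both partners are small, and the reacting atoms can be read directly from the drawn structures. In `FC(F)(F)OC[C:9]#[CH:2]` the terminal alkyne carbon C2 carries one hydrogen, and its neighbour C9 carries a methylene group, which leads through an oxygen to a trifluoromethyl group. The two alkyne carbons therefore differ in what sits on them: C2 has its hydrogen, C9 the side chain. In `C[S:8][OH:7]` the sulfur S8 carries a methyl group and O7, and O7 carries H7. The reaction as drawn is `FC(F)(F)OC[C:9]#[CH:2].C[S:8][OH:7]>>C[S@@:8](/[CH:2]=[CH:9]/COC(F)(F)F)=[O:7]`. The step drawn here, read from left to right, is a syn addition of a sulfenic acid to an alkyne over five centres, giving the vinyl sulfoxide.

Reading across the arrow, S8 ends up on C2, the carbon with the hydrogen, and H7 ends up on C9, the carbon with the side chain. Two bonds form, C9-H7 and C2-S8, and one breaks, O7-H7. On the product side C2 and C9 are joined by a double bond in place of the triple bond, and S8 carries O7 by a double bond, with its methyl group still in place. The five centres of the step are then C2, C9, H7, O7 and S8. The drawing leaves open where on the path these changes stand and how they relate to one another.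

What follows is electronic energy at B3LYP-D3(BJ)/def2-SVP in the gas phase, with each barrier counted from the complex of the two partners, wherever nothing else is named. Charges are IAO charges and bond orders are Wiberg bond orders in the IAO basis.

Where does the transition state lie? 57% of the stretch of the path in which the bonds change lies before the transition state. The bonds to read there are C9-H7, C2-S8 and O7-H7: at 57% of the stretch of the path in which the bonds change, the electronic energy at B3LYP-D3(BJ)/def2-SVP in the gas phase is 14.1 kcal/mol above the complex of the two partners, with C9-H7 at 1.58 Å (bond order 0.26), C2-S8 at 2.32 Å (0.43), O7-H7 at 1.09 Å (0.61). The calculation assigns this saddle point a 14.1 kcal/mol barrier at B3LYP-D3(BJ)/def2-SVP in the gas phase, in electronic energy, above the complex of the two partners. Beside it stands a 16.4 kcal/mol barrier at ωB97M-V/def2-TZVP//B3LYP-D3(BJ)/def2-SVP in the gas phase, in electronic energy, above the complex of the two partners.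

How far have the forming and breaking bonds come at that saddle point? At the transition state the three forming and breaking bonds stand, on average, at 35% of their change in bond order; under 40% counts as early and over 60% as late, so it is early; the per cent of the stretch measures something else, the place on the way. Has C2-S8 come as far as C9-H7 at the transition state? At the transition state, C2-S8 is further along than C9-H7. C2-S8 is further along than O7-H7 at the transition state. The path has a single stage.

H7 is the atom shared by C9-H7 and O7-H7. Do these two bonds change together or one after the other? Along the path O7-H7 and C9-H7 change together.

Then the same three bonds, C2-S8, C9-H7 and O7-H7, are the ones to read once more: at 99% of the stretch of the path in which the bonds change, the electronic energy at B3LYP-D3(BJ)/def2-SVP in the gas phase is 12.2 kcal/mol below the complex of the two partners, with C9-H7 at 1.11 Å (bond order 0.85), C2-S8 at 1.87 Å (0.83), O7-H7 at 1.90 Å (0.06). At 99% of that stretch the path is not yet at its end: the energy there lies 8.2 kcal/mol above the minimum at the product end of the path. The step has a reaction energy of -20.4 kcal/mol at B3LYP-D3(BJ)/def2-SVP in the gas phase, in electronic energy, between the minima at the two ends of the path. A basis as small as def2-SVP describes oxidised sulfur poorly. This step's reaction energy is better taken from ωB97M-V/def2-TZVP, which on the same geometries gives -28.8 kcal/mol.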